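Which bonds change between which atoms in the reaction `C[c:5]1[cH:7][cH:6]c(=O)o[cH:3]1.c1ccc([C:2]#[CH:4])nc1>>C[C:5]1=[CH:7][C@H:6]2C(=O)O[C@@H:3]1[C:2](c1ccccn1)=[CH:4]2`, and what sits at each reacting atom?

As drawn, from left to right, this step is a Diels-Alder reaction of a 2-pyrone with an alkyne.

In the pyrone `C[c:5]1[cH:7][cH:6]c(=O)o[cH:3]1`, C3 carries one hydrogen and is bonded to the ring oxygen, and its other ring neighbour, C5, carries the methyl group. C6 carries one hydrogen and is bonded to the lactone carbonyl carbon, and its other ring neighbour, C7, also carries one hydrogen. In the alkyne `[CH:4]#[C:2]c1ccccn1`, C4 is the terminal carbon with one hydrogen, and C2 carries a pyridine ring, attached through the ring carbon next to the nitrogen.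

Two bonds form. C6-C4 joins the terminal alkyne carbon to the carbon beside the carbonyl group, and C3-C2 joins the pyridine-bearing carbon to the carbon beside the ring oxygen. The triple bond C4-C2 becomes a double bond. C7-C5 rises to a double bond, while C6-C7 and C5-C3 each drop to a single bond.

The product `C[C:5]1=[CH:7][C@@H:6]2[CH:4]=[C:2](c3ccccn3)[C@H:3]1OC2=O` is bicyclic, with C3 and C6 as bridgeheads. Three bridges link them: one through C5 and C7, one through C2 and C4, and one through the ring oxygen and the carbonyl carbon. C3 stands between the methyl-bearing C5 and the pyridine-bearing C2, and C3 and C6 are both drawn as stereocentres.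

No structure was relaxed in a solvent model: each such model acts on the gas-phase geometries as they are; one level serves throughout, B3LYP-D3(BJ)/def2-SVP, and the energies are electronic; every barrier is taken from the separated molecules. This step's barrier is 14.7 kcal/mol in the gas phase and 16.4 kcal/mol in a conductor-like polarizable continuum model of toluene, and the shift is +1.7 kcal/mol. With 389 steps of this class counted, the median of the shifts is +0.7 kcal/mol, and +0.3 kcal/mol to +1.2 kcal/mol is the span of eight in ten; this step, itself counted, lies above that span. When a further step of the class is taken up, add 0.7 kcal/mol to its barrier in the gas phase to estimate the one in the conductor-like model of toluene; the margin that goes with the estimate is 0.5 kcal/mol, the farthest that the span runs from its median; the margin is as wide as the shift scatters in the class and says nothing of a model's accuracy; with 0.5 kcal/mol of margin on 0.7 kcal/mol, eight cases of ten share the sign of the shift, while its size runs from +0.3 kcal/mol to +1.2 kcal/mol. For the step at hand, 14.7 kcal/mol plus 0.7 kcal/mol gives 15.4 kcal/mol; computed in the conductor-like model of toluene, the barrier is 16.4 kcal/mol, and that leaves 1.0 kcal/mol, outside the margin; without the 0.7 kcal/mol of the rule the gap is 1.7 kcal/mol.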